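The step to keep in my head: `C1[C@@H]2CC(=CC[C@H]2[C@H:8]2[C@@H](C=1C)[C@]1([C@H](O[C@H](/C=C/C=C/C(=O)O)[C@@H:6]2[O:7][C:9](C)=[O:1])[C@@H](CCO1)C)C)C>>[OH:1][C:9](C)=[O:7].[C@@H]12[C@@H](CC(=CC2)C)C=C([C@@H]2[C:8]1=[CH:6][C@@H](/C=C/C=C/C(O)=O)O[C@H]1[C@]2(OCC[C@H]1C)C)C`.

The forecaster thought of O1 on the acetate reaching across to take H8 from C8. The reaction is a loss of acetic acid from an acetate. Reading the drawing myself: on the left, O7 ties the acetate to C6, and the neighbouring carbon C8 carries H8. On the right, O1 holds the former H8 in acetic acid, and C6 and C8 share a double bond. So O7-C6 and C8-H8 break, and O1-H8 forms, while C9-O1 goes from double to single and C9-O7 from single to double.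

The forecaster reasoned that the acetate and H8 lay on the same face of the ring that contains the oxygen. It expected the ring to need only a modest pucker. It expected O7-C6 to stretch well ahead of the proton transfer. That should leave C6 with partial cationic character and the carboxylate fragment with partial negative charge. The forecaster reasoned that a secondary centre at C6 would lower the barrier relative to a primary acetate. It thought the ring oxygen on the neighbouring carbon should slightly destabilise the positive charge. It argued that the dienyl group would give C6 no allylic help. The forecaster judged that forming the alkene at the tertiary carbon C8 would bring a small benefit. It concluded that the inductive penalty and that benefit would roughly cancel. For the transition state it expected strong elongation of O7-C6. It expected H8 to sit closer to C8 than to O1.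

Now the calculation. The energies and coordinates are those of the neural network potential OrbMol v2. The potential was fitted to ωB97M-V with def2-TZVPD. Every electronic energy carries a correction from a small network taught on similar steps at the potential's target DFT level. Counting starts at the starting minimum, with gas-phase electronic energy.

For this step the calculation finds a barrier of 43.6 kcal/mol; the blind guess of 44.0 kcal/mol for the barrier lies 0.4 kcal/mol over the calculated value. Beside that barrier stands an energy change of 3.0 kcal/mol from one end of the path to the other, the products staying together as one complex. A single starting conformer underlies the barrier.

Now the geometry. For the carbon-oxygen bond that breaks, the optimised structures give O7-C6 measuring 1.45 Å at the path's reactant end. Beside it stands O7-C6 measuring 2.04 Å at the transition state; the forecast of 2.15 Å for O7-C6 is 0.11 Å longer than the calculated value.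

GFN2-xTB yielded the bond orders, of Wiberg's kind. The acetate carbon C9 shows a C9-O1 bond order of 1.43 at the saddle point and a C9-O7 bond order of 1.48. Between the two alkene carbons the computed structure has a C6-C8 bond order of 1.37.

Now H8. On its oxygen side the calculation yields an O1-H8 length of 1.39 Å in the transition state. The acetic acid on the right has an O1-H8 separation of 0.98 Å at the product end of the path. The carbon side of H8 has C8-H8 of length 1.09 Å at the start of the path. Next comes C8-H8 measuring 1.28 Å in the transition state; the forecast of 1.32 Å for C8-H8 is 0.04 Å longer than the calculated value. Zero-point energy is missing from the electronic energies, while a hydrogen moves in this step.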